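Bonds to make and break, with the reacting atoms labelled: `O=[C:5]([N:8]=[N+:2]=[N-:7])[c:9]1cccnc1>>[N:7]#[N:2].O=[C:5]=[N:8][c:9]1cccnc1`. As drawn, from left to right, this step is a Curtius rearrangement. C9-N8 has to be made, and C9-C5 and N8-N2 have to be broken. The left side is a single molecule, `[N-:7]=[N+:2]=[N:8][C:5](=O)[c:9]1cccnc1`, an acyl azide. Its six-membered pyridine ring carries the acyl group at C9, and one ring carbon stands between C9 and the ring nitrogen. C5 is the carbonyl carbon: it bears a double bond to oxygen, a single bond to the ring carbon C9 and a single bond to N8. The azide chain runs N8, N2, N7, with a formal plus charge on N2 and a formal minus charge on N7. The right side holds two molecules. One is dinitrogen, `[N:7]#[N:2]`, made of N2 and N7, neutral, and drawn with a triple bond where the azide has a double bond. The other is the isocyanate `O=[C:5]=[N:8][c:9]1cccnc1`, a pyridine ring with N8 on C9. C5 has three neighbours on the left and two on the right, where it stands between oxygen and N8 with a double bond to each, and C5-N8 rises to a double bond. One set of geometries, optimised at B3LYP-D3(BJ)/def2-SVP, serves both levels; by reaction energy is meant the difference between the separate, relaxed molecules of the two sides; electronic energies in the gas phase are used throughout. This step's reaction energy is -44.5 kcal/mol at B3LYP-D3(BJ)/def2-SVP and -53.0 kcal/mol at ωB97M-V/def2-TZVP; that is a shift of -8.5 kcal/mol. For this class (224 counted steps), the same change of level shifts the reaction energy by -9.1 kcal/mol in the median, by -9.6 kcal/mol to -8.6 kcal/mol in eight of ten; this step is among those counted and lies over that span. Given a further step of the class, the reaction energy at ωB97M-V/def2-TZVP is estimated as the one at B3LYP-D3(BJ)/def2-SVP less 9.1 kcal/mol, allowing 0.5 kcal/mol, that span's farthest reach from its median; that margin is on the change of level alone. Applied to this step, the rule turns -44.5 kcal/mol into -53.6 kcal/mol (less 9.1 kcal/mol), where ωB97M-V/def2-TZVP gives -53.0 kcal/mol; the two values lie 0.6 kcal/mol apart, outside the margin.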